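Take nothing on trust here; begin with what the drawing itself shows: `FC/[C:3](=[O+:5]/[O-:6])[CH2:8]F>>FC/[C:3]([O:5][OH:6])=[CH:8]/F`. C3 carries a fluoromethyl group, the oxygen O5 and the carbon C8. O5 in turn carries the end oxygen O6, and the left side puts a positive formal charge on O5 and a negative one on O6. C8 holds a fluorine, H8 and a second hydrogen. The right side shows no formal charge at all: the former H8 now sits on O6, O5 stays between C3 and O6, and C8 keeps its fluorine and its second hydrogen.

As drawn, from left to right, this step is a 1,4-shift of a hydrogen from the syn alkyl group of a carbonyl oxide to its end oxygen. As drawn, H8-O6 forms and H8-C8 breaks. C3-O5 drops to a single bond, and C8-C3 rises to a double bond. C3 has the same three neighbours on both sides, and the fluoromethyl group on it is drawn alike on both sides. So H8 is the one atom that changes its partner.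

A drawing gives no distances and no energies. Those come from a calculation, and its terms need stating. The level is B3LYP-D3(BJ)/def2-SVP in the gas phase and the energies are given in electronic energy, unless something else is named; a barrier is counted from the minimum at the reactant end of the path. Bond orders are Wiberg bond orders in the IAO basis.

The atoms to watch are H8, O6 and C8. How far is H8 from O6, and what bond order does H8-C8 carry? 5% into the stretch of the path in which the bonds change, the electronic energy at B3LYP-D3(BJ)/def2-SVP in the gas phase stands at 7.6 kcal/mol above the minimum at the reactant end of the path; H8-O6 is 1.94 Å long (bond order 0.07), H8-C8 is 1.12 Å long (0.85).

Where does the transition state lie? The transition state lies at 43% of the stretch of the path in which the bonds change. How far have the bond changes come at it? Judged by how far the bond changes have come at the transition state, 47% on average (under 40% early, over 60% late), the transition state is central; the per cent of the stretch says where it lies on the way, which is another measure. And how high does it stand? The calculation finds a barrier of 21.8 kcal/mol in electronic energy above the minimum at the reactant end of the path at B3LYP-D3(BJ)/def2-SVP in the gas phase. Beside it stands a barrier of 21.1 kcal/mol in electronic energy above the minimum at the reactant end of the path at ωB97M-V/def2-TZVP//B3LYP-D3(BJ)/def2-SVP in the gas phase. The path runs in one stage.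

Back to H8, the atom that moves: how far does it stand from O6 and from C8 further along the path, and what bond orders do H8-O6 and H8-C8 carry there? 52% into the stretch of the path in which the bonds change, the electronic energy at B3LYP-D3(BJ)/def2-SVP in the gas phase stands at 18.9 kcal/mol above the minimum at the reactant end of the path; H8-O6 is 1.21 Å long (bond order 0.56), H8-C8 is 1.49 Å long (0.31). The point at 52% of that stretch is not the path's end: its energy stands 42.6 kcal/mol above the minimum at the product end of the path. The calculation gives a reaction energy of -23.7 kcal/mol in electronic energy between the minima at the two ends of the path at B3LYP-D3(BJ)/def2-SVP in the gas phase.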